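What does this step do to its atoms, and what margin do I keep on the barrier of a further step of its class?

Let us start with the groups at the reacting atoms, as drawn in `c1coc([C:6]2([N+:2](=[O:9])[O-:3])CC[CH2:5]2)c1>>[O:9]=[N:2][OH:3].c1coc([C:6]2=[CH:5]CC2)c1`. C6 is a carbon of a four-membered carbon ring, and it bears two groups: the nitro group, attached through N2, and a furan ring, attached through the furan carbon next to its oxygen. Beside C6 in the four-membered ring stands C5, a methylene carbon that carries H5 and one further hydrogen. In the nitro group, N2 carries a formal positive charge and is bonded to O9 by a double bond and to O3 by a single bond, and O3 carries a formal negative charge.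

As drawn, from left to right, this step is a five-centre loss of nitrous acid from a nitroalkane.

The H5-C5 bond breaks and the H5-O3 bond forms. The C6-N2 bond breaks in the same step, and C5-C6 rises to a double bond. One product, `[O:9]=[N:2][OH:3]`, is nitrous acid, with the former H5 now on O3; the other, `[CH:5]1=[C:6](c2ccco2)CC1`, is a cyclobutene in which C5 bears one hydrogen and C6 bears the furan ring.

Both barriers count from the reactant at its lowest located minimum, at B3LYP-D3(BJ)/def2-SVP in the gas phase, with geometries and harmonic frequencies of that level; in this class one molecule passes through the saddle point.

At absolute zero the vibrations still hold energy, the zero-point energy; its change up to the saddle point corrects the electronic barrier.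

A correction of -5.2 kcal/mol leads from this step's barrier of 39.9 kcal/mol in electronic energy to 34.7 kcal/mol with zero-point energy.

94 steps counted for the class: a median correction of -5.3 kcal/mol, four in five between -5.5 kcal/mol and -4.9 kcal/mol; this step's correction lies inside that range.

The electronic barrier of a further step, lowered by 5.3 kcal/mol, estimates the barrier with zero-point energy; the margin, 0.4 kcal/mol, was enough for at least four in five counted steps.

Checked on this step itself: 34.6 kcal/mol from the rule, 34.7 kcal/mol from the calculation, a distance of 0.1 kcal/mol, inside the margin.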